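`COC(OC)[C:3](=[O:6])[CH:9]=[C:4]=[O:2].[CH2:8]=[O:5]`

Let us begin with what the board shows. C3 carries the dimethoxymethyl group and a double bond to O6. Next to it, C9 bears one hydrogen and links C3 to the ketene carbon C4, which holds O2. The partner is as plain as a carbonyl can be: C8 bears two hydrogens and a double bond to O5. We write the step out in full: `COC(OC)[C:3](=[O:6])[CH:9]=[C:4]=[O:2].[CH2:8]=[O:5]>>COC(OC)[C:3]1=[CH:9][C:4](=[O:2])[O:5][CH2:8][O:6]1`. As drawn, from left to right, this step is a [4+2] cycloaddition of an alpha-oxoketene with a carbonyl compound to a 1,3-dioxin-4-one. The product as drawn holds a six-membered ring. We see O6-C8 and C4-O5 as the new bonds. Meanwhile C3-C9 rises to a double bond, and O6-C3, C9-C4 and C8-O5 each drop to a single bond.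

How high should the climb be, and how far down does the step lead? The forecaster reasoned that C4 should be very electrophilic and O6 nucleophilic. The forecaster judged the partner to be the most reactive kind of carbonyl. It reasoned that the acetal group on C3 should matter only slightly. The forecaster pictured the planar ketene needing small distortion, so the barrier should be low. The forecaster argued that turning the high-energy ketene into a lactone carbonyl should be strongly stabilizing. It thought the new sigma bonds and the ring conjugation would add further stabilization, so the step should run downhill.

Now we fix our convention: energies are given in electronic energy at ωB97M-V/def2-TZVP//B3LYP-D3(BJ)/def2-SVP in the gas phase, unless something else is named, and a barrier is counted from the separated molecules. The calculation places the saddle point at a barrier of 3.9 kcal/mol in electronic energy above the separated molecules at ωB97M-V/def2-TZVP//B3LYP-D3(BJ)/def2-SVP in the gas phase. The blind forecast of 12.0 kcal/mol for the barrier in electronic energy above the separated molecules at ωB97M-V/def2-TZVP//B3LYP-D3(BJ)/def2-SVP in the gas phase came out 8.1 kcal/mol too high.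

That is the bare electronic number, so let us walk through the other kinds of energy. Zero-point energy is the vibrational energy a molecule keeps even in its lowest vibrational state, which the bare electronic energy leaves out. Including it, we have a barrier of 6.3 kcal/mol in electronic energy with zero-point energy above the separated molecules at ωB97M-V/def2-TZVP//B3LYP-D3(BJ)/def2-SVP in the gas phase. Enthalpy comes next, with a barrier of 5.3 kcal/mol in enthalpy above the separated molecules at ωB97M-V/def2-TZVP//B3LYP-D3(BJ)/def2-SVP in the gas phase. Moving on to free energy, we write down a barrier of 17.4 kcal/mol in free energy (harmonic, 1 atm) above the separated molecules at ωB97M-V/def2-TZVP//B3LYP-D3(BJ)/def2-SVP in the gas phase. Treating the low modes differently gives a barrier of 17.8 kcal/mol in free energy (low modes after Grimme, 1 atm) above the separated molecules at ωB97M-V/def2-TZVP//B3LYP-D3(BJ)/def2-SVP in the gas phase. Now we change the standard state, and the harmonic treatment gives a barrier of 15.5 kcal/mol in free energy (harmonic, 1 M) above the separated molecules at ωB97M-V/def2-TZVP//B3LYP-D3(BJ)/def2-SVP in the gas phase. The low-mode treatment gives a barrier of 15.9 kcal/mol in free energy (low modes after Grimme, 1 M) above the separated molecules at ωB97M-V/def2-TZVP//B3LYP-D3(BJ)/def2-SVP in the gas phase.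

Where do we start the count? The two partners also form a complex at the reactant end of the path. From there, the same saddle point stands at a barrier of 8.8 kcal/mol in electronic energy above the complex of the two partners at ωB97M-V/def2-TZVP//B3LYP-D3(BJ)/def2-SVP in the gas phase. The free-energy count from that zero gives a barrier of 11.1 kcal/mol in free energy (low modes after Grimme, 1 M) above the complex of the two partners at ωB97M-V/def2-TZVP//B3LYP-D3(BJ)/def2-SVP in the gas phase. Counted from the complex of the two partners the barrier in electronic energy at B3LYP-D3(BJ)/def2-SVP in the gas phase is 6.2 kcal/mol higher than counted from the separated molecules. Keep basis-set superposition in mind: with a double-zeta basis, partners that sit close use each other's basis functions, so the complex and the saddle point both come out a few kcal/mol too low relative to the separated molecules.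

Now to where the step leads. The path has a -28.9 kcal/mol reaction energy in electronic energy between the minima at the two ends of the path at ωB97M-V/def2-TZVP//B3LYP-D3(BJ)/def2-SVP in the gas phase. The geometry level has a -27.2 kcal/mol reaction energy in electronic energy between the minima at the two ends of the path at B3LYP-D3(BJ)/def2-SVP in the gas phase. The separated molecules give a -33.9 kcal/mol reaction energy in electronic energy between the separate, relaxed molecules of the two sides at ωB97M-V/def2-TZVP//B3LYP-D3(BJ)/def2-SVP in the gas phase. The blind forecast of -32.0 kcal/mol for the reaction energy in electronic energy between the separate, relaxed molecules of the two sides at ωB97M-V/def2-TZVP//B3LYP-D3(BJ)/def2-SVP in the gas phase came out 1.9 kcal/mol too high, which counts as a hit.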